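The forecaster could see the drawn structures and the bonds that change, and it could see no number from the calculation. The reaction as drawn is `O=c1[nH]c2c(cc(c(-c3c4[n:1]cc(c(c4c(cc3)F)N)C(=O)N)c2)C)[nH]1.C[CH2:6][Br:5]>>c1[n+:1](c2c(c(F)ccc2-c2cc3c(cc2C)[nH]c([nH]3)=O)c(N)c1C(N)=O)[CH2:6]C.[Br-:5]`. The change drawn is a halide displacement at carbon by a pyridine-type nitrogen. N1 is the ring nitrogen of the substrate, C6 is the methylene carbon of the bromoethane, and Br5 is the bromine on C6. On its fused rings the substrate also carries an amino group, a carboxamide group, a fluorine and an aryl group. The bond N1-C6 forms and the bond C6-Br5 breaks. In the products N1 carries a positive formal charge and Br5 is a bromide anion.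

The forecaster reasoned that two neutral partners would have to separate charge with nothing to help them. It expected a late transition state, with C6-Br5 largely stretched and N1-C6 nearly formed. The forecaster argued that the amino group para to N1 would make that nitrogen a much better nucleophile. It reasoned that the same group would also spread out the developing positive charge. The forecaster thought the carboxamide group and the fluorine would offset a little of that gain. It expected the large aryl group beside N1 and the methyl group of the bromoethane to get in the way of the attack. The forecaster judged that these two would raise the barrier by more than the amino group would lower it.

Now the calculation. The source of the geometries and energies is the neural network potential OrbMol v2. For the energies, barriers count from the partners' complex, as gas-phase electronic energy, unless noted. How high is the step? The step has a barrier that comes to 34.3 kcal/mol. The blind guess of 27.0 kcal/mol for the barrier came out 7.3 kcal/mol too low. A single starting conformer underlies the barrier.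

What about the two bonds at the saddle point? GFN2-xTB gave charges and Wiberg bond orders. The two changing bonds show N1-C6 with a bond order of 0.42 in the transition structure and C6-Br5 with a bond order of 0.44.

Turning to distances, the new bond in the product stands as N1-C6 at 1.48 Å at the end of the path. Next comes N1-C6 at 1.93 Å in the transition structure. The guess of 2.03 Å for N1-C6 turned out 0.10 Å too long.

The bond that breaks comes in as C6-Br5 at 1.96 Å at the reactant end of the path. Beside it stands C6-Br5 at 2.60 Å at the saddle point. The forecast of 2.50 Å for C6-Br5 turned out 0.10 Å too short. The potential approximates ωB97M-V with def2-TZVPD.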